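Here is the reaction as drawn: `c1c2c(ccn1)[c:9]([O-:2])c(/C=N\C1CCCCC1)cc2.[CH3:7][Cl:8]>>c12ccncc1ccc(/C=N\C1CCCCC1)[c:9]2[O:2][CH3:7].[Cl-:8]`. I look first at what sits around the reacting atoms. O2 carries the negative charge and is bonded to the ring carbon C9. One ring neighbour of C9 bears the carbon-nitrogen double bond, with a cyclohexyl group on its nitrogen. The other neighbour is a fusion carbon of two six-membered rings, one of which holds a ring nitrogen. In the chloromethane, C7 carries three hydrogens and Cl8.

The step is an SN2 attack on an alkyl halide by an aryloxide. The bond O2-C7 forms and C7-Cl8 breaks, leaving chloride in the products.

How high is the saddle point between these two sides? And if one saddle point can be quoted as several numbers, which kind of energy and which zero stand behind each? To put a first figure on the step, gas-phase electronic energy is meant, counted from the separated molecules, unless said otherwise. Energies and structures were obtained with the neural network potential OrbMol v2. On that footing this step has a barrier that comes to 12.8 kcal/mol above the separated molecules, in electronic energy. A single initial conformer underlies the barrier.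

Now the kind of energy. In the treatment of low modes after Grimme, each vibration's entropy is placed between that of a harmonic oscillator and that of a free rotor, closer to the rotor the softer the vibration, while zero-point energy and enthalpy stay harmonic. With that treatment the step shows a barrier that comes to 24.2 kcal/mol above the isolated molecules, in free energy (Grimme's treatment of low modes, 298 K, 1 atm). Put beside the electronic figure, the barrier counted from the separated molecules rises by 11.4 kcal/mol when free energy is used instead of electronic energy.

From where is the barrier counted? The two reactants can be taken apart from each other, or taken as one pair in contact. For the pair, the calculation finds a barrier that comes to 20.8 kcal/mol above the two partners' complex, in electronic energy. Between the two zeros, from the complex of the two partners the electronic barrier is 8.0 kcal/mol higher than from the isolated molecules. The free-energy figure for the pair is a barrier that comes to 22.2 kcal/mol above the two partners' complex, in free energy. The potential was trained to match ωB97M-V in def2-TZVPD.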